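The forecaster thought at once of the six-membered ring in `c1([c:5]2[cH:3][c:1](ccc2n(-c2ccccc2)c1C(Nc1n[nH]nn1)=O)OC)C(C)C.[CH3:4]>>N(C(c1c([c:5]2c(n1-c1ccccc1)C=C[C:1](OC)[C@H:3]2[CH3:4])C(C)C)=O)c1n[nH]nn1`. What happens here is an attack of a small carbon radical on a carbon of a six-membered aromatic ring. What can be read from the drawing, before any calculation? C3 carries a hydrogen in the substrate and lies between C1, which bears the methoxy group, and C5, a carbon shared with the five-membered ring. The methyl radical is C4, and C3-C4 forms. In the product C1-C3 and C5-C3 are drawn as single bonds, and C3 carries both its hydrogen and the methyl group.

How high must the barrier be, and how long the forming bond? The forecaster reasoned that the addition would cost the six-membered ring some of its stability and that the new bond would repay much of the loss. It expected the unpaired electron to sit mainly on C1. It reasoned that the oxygen and nitrogen lone pairs would ease the barrier slightly. It thought that the near-neutral polarity of the methyl radical would keep the effect of these lone pairs small. The forecaster expected a small penalty from the isopropyl group near C3 and from the methoxy group on C1. The forecaster judged that these two influences would roughly cancel. It concluded that the transition state should be early and that the forming C3-C4 bond should be long.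

What would settle this? A computed barrier and a computed length are what have to be known.

Barriers count from the isolated molecules, in gas-phase electronic energy. Both energies and geometries were computed with OrbMol v2, a neural network potential.

So what is the barrier? The calculation shows a barrier that comes to 5.1 kcal/mol. The blind guess of 7.8 kcal/mol for the barrier lay 2.7 kcal/mol too high. How do the two sides of the step compare in energy? The computed answer is a reaction energy of -27.8 kcal/mol between the separated, relaxed molecules of both sides. The barrier is that of a single initial conformer.

That leaves the geometry. What happens to the two ring bonds at C3? The calculation finds a C1-C3 separation of 1.38 Å at the path's reactant end beside C5-C3 of length 1.40 Å at the path's reactant end. Next stand C1-C3 at 1.40 Å in the transition state and C5-C3 at 1.41 Å at the saddle. Then come C1-C3 at 1.51 Å at the product end of the path and C5-C3 at 1.50 Å at the path's end.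

The new bond is the remaining question. How far apart are C3 and C4? The optimised structures show C3-C4 at 1.54 Å at the product end of the path and C3-C4 at 2.28 Å in the transition state. The guess of 2.29 Å for C3-C4 came out 0.01 Å too long. The potential was built to copy ωB97M-V with def2-TZVPD. A shift fitted to DFT on similar steps raised the energy of the separated reactants by four tenths of a kcal/mol.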